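The forecaster could see the two drawn structures, the list of bonds that change, and the method to be used; it could see no energy, no distance and no bond order. The reactant is `Nc1[cH:2][cH:9][n:4][nH:6]1`, a five-membered ring of three carbons and two adjacent nitrogens with an amino group on the carbon between C2 and N6. The labelled reaction is `Nc1[cH:2][cH:9][n:4][nH:6]1>>NC1=[C+:2][CH2:9][N-:4][NH:6]1`. H2 starts on C2 and ends on the neighbouring ring carbon C9. The C2-H2 bond breaks and the C9-H2 bond forms. In the product `NC1=[C+:2][CH2:9][N-:4][NH:6]1`, C9 carries two hydrogens, C2 is drawn with a positive formal charge and only two neighbours, and N4 is drawn with a negative formal charge. C2, C9 and H2 make up the ring of three atoms through which the hydrogen passes.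

The forecaster reasoned that moving H2 would cost the ring its cyclic conjugation and would leave C2 as a divalent, carbene-like centre. It thought that the amino group and the ring nitrogens could feed some electron density toward C2, and that the negative charge would be tolerable on N4. The product was still expected to lie high above the reactant. The forecaster argued that a three-centre bridged passage should be costly in itself, because the hydrogen would be held weakly by both carbons at once. It reasoned that the climb toward the product would add to that intrinsic cost, so the barrier should be very high. The forecaster concluded that the transition state would look like the product and would therefore be late. Both partial bonds to H2 were expected to be stretched beyond a normal carbon-hydrogen bond. The forecaster inferred that the forming bond to C9 should already be the shorter of the two, because the step would be strongly endothermic.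

Geometry comes next. The calculation starts from a C2-H2 distance of 1.09 Å at the reactant end of the path. At the saddle point it gives 1.15 Å for C9-H2 and 1.65 Å for C2-H2 at the transition state, and the path ends with a C9-H2 distance of 1.11 Å at the product end of the path. For what follows, the charges are IAO charges and the bond orders are of Wiberg's kind, in the IAO basis, at B3LYP-D3(BJ)/def2-SVP. The hydrogen shows a bond order of 0.71 for C9-H2 at the transition state and a bond order of 0.17 for C2-H2. In terms of progress, on average the two forming and breaking bonds stand at 82% of their change in bond order. As for the course of the change, along the path the bonds change in one stage. The calculation also gives a charge of 0.25 e on H2 at the transition state, against a charge of 0.14 e on H2 at the reactant end of the path.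

The question of height remains, and a convention is needed: unless something else is named, an energy here is an electronic energy at ωB97M-V/def2-TZVP on geometries from B3LYP-D3(BJ)/def2-SVP in the gas phase, and a barrier is counted from the minimum at the reactant end of the path. The calculation gives an 83.6 kcal/mol barrier in electronic energy above the minimum at the reactant end of the path at ωB97M-V/def2-TZVP//B3LYP-D3(BJ)/def2-SVP in the gas phase. The product end of the path corresponds to a reaction energy of 79.5 kcal/mol in electronic energy between the minima at the two ends of the path at ωB97M-V/def2-TZVP//B3LYP-D3(BJ)/def2-SVP in the gas phase.

The guesses can now be taken one by one. On the height of the climb, the blind forecast of 72.0 kcal/mol for the barrier in electronic energy above the minimum at the reactant end of the path at ωB97M-V/def2-TZVP//B3LYP-D3(BJ)/def2-SVP in the gas phase came out 11.6 kcal/mol too low. On the place of the saddle point along the path, the blind forecast that the transition state would be late holds: this is a late transition state. On the forming bond, the blind forecast of 1.28 Å for C9-H2 at the transition state came out 0.13 Å too long, which counts as a hit. On the breaking bond, the forecast of 1.35 Å for C2-H2 came out 0.30 Å too short.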